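The groups on the reacting atoms can be read from the drawing: `C[Se@@:9](=[O:8])[CH2:1]/[CH:7]=[CH:4]/c1cccc(Cl)c1>>C[Se:9][O:8][C@H:4](c1cccc(Cl)c1)[CH:7]=[CH2:1]`. The step drawn here, read from left to right, is a [2,3]-sigmatropic rearrangement of an allylic sulfoxide or selenoxide (the Mislow-Evans type). The starting molecule is a selenoxide: Se9 carries a methyl group, a double bond to O8 and a single bond to the methylene carbon C1. C1 is joined to C7, and C7 is double-bonded to C4, which bears one hydrogen and a meta-chlorophenyl group. Se9 is a stereocentre as drawn. On the way to the product, C4-O8 forms and C1-Se9 breaks. C7-C1 rises to a double bond, C4-C7 drops to a single bond, and Se9-O8 drops to a single bond. At the saddle point the reacting atoms form a ring of five atoms. The product has a vinyl group on C4, with C1 as its methylene end. C4 is now the stereocentre as drawn, with hydrogen, the meta-chlorophenyl group, the vinyl group and O8 around it. Se9 ends up with two single bonds, one to O8 and one to its methyl group. Barriers are heights above the reactant at its lowest located minimum; the geometries are those optimised in the gas phase, and a solvent model enters by single-point energies on them; one level serves throughout, B3LYP-D3(BJ)/def2-SVP, and the energies are electronic. This step's barrier is 9.5 kcal/mol in the gas phase and 10.9 kcal/mol in a conductor-like polarizable continuum model of toluene: a change of +1.4 kcal/mol. Looking at all 157 counted steps of this class, this change of medium moves the barrier by +1.5 kcal/mol in the median; +1.0 kcal/mol to +1.8 kcal/mol covers eight of ten steps; this step is one of the counted; it lies within that span. Turning to a further step of this class, the barrier in the gas phase plus 1.5 kcal/mol serves as the estimate of the one in the conductor-like model of toluene, the margin being 0.5 kcal/mol, the farthest that the span runs from its median; the margin speaks of the shift alone and leaves open whether the continuum model is right. On the present step 9.5 kcal/mol plus 1.5 kcal/mol comes out at 11.0 kcal/mol; computed in the conductor-like model of toluene, the barrier is 10.9 kcal/mol, and that leaves 0.1 kcal/mol, inside the margin; the barrier in the gas phase, left as it is, lies 1.4 kcal/mol from the value computed in the conductor-like model of toluene. B3LYP-D3(BJ)/def2-SVP puts this step's gas-phase barrier too low: on the same geometries ωB97M-V/def2-TZVP gives 17.9 kcal/mol.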